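I start with what sits on the reacting atoms. In `COc1ccc([C:3]#[N+:2][CH2-:8])cc1` the ring with its para methoxy group hangs on C3. C3 is triple-bonded to N2, which bears the formal positive charge. N2 holds C8, a methylene carbon with the formal negative charge and two hydrogens. So the two ends of this molecule look nothing alike: one carries an aryl ring, the other carries only hydrogens. In `FC[C:5]#[CH:1]` the triple bond joins C5 to C1. C5 bears the fluoromethyl group. C1 bears one hydrogen. That is all I need from the drawing.

Next I set out the fork. Each path forms two bonds, and I can name them now. The path called substituted carbon at unsubstituted carbon joins C3 to C1 and C8 to C5: `COc1ccc([C:3]#[N+:2][CH2-:8])cc1.FC[C:5]#[CH:1]>>COc1ccc([C:3]2=[N:2][CH2:8][C:5](CF)=[CH:1]2)cc1`. The path called substituted carbon at substituted carbon joins C3 to C5 and C8 to C1: `COc1ccc([C:3]#[N+:2][CH2-:8])cc1.FC[C:5]#[CH:1]>>COc1ccc([C:3]2=[N:2][CH2:8][CH:1]=[C:5]2CF)cc1`. I write the two products down: `COc1ccc(C2=NCC(CF)=C2)cc1` and `COc1ccc(C2=NCC=C2CF)cc1`. Each holds a five-membered ring with one nitrogen. In the one, the fluoromethyl group sits next to the ring methylene carbon. In the other, it sits next to the ring carbon with the aryl group. Same atoms, two placements.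

The forecaster reasoned that C8 would be the carbanion-like end, with the largest coefficient in the highest occupied orbital, but this is probably mistaken: in a nitrile ylide like this one, that coefficient is usually largest on the nitrile carbon, C3. It reasoned that the methoxy group would push density into the dipole, and, following its view of C8, that C3 would be the less nucleophilic end, though C3 is probably the more nucleophilic one. The forecaster thought that the fluoromethyl group would be a mild acceptor, and that C1 would carry the larger coefficient in the empty orbital. It reasoned that C8 would attack C1, and that C3 would go to C5. The forecaster judged that joining C3 to the carbon with the fluoromethyl group would pull the other way, but that this pull would only eat into the electronic preference. The forecaster expected that the substituted carbon at substituted carbon path would have the lower barrier.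

What follows is electronic energy at ωB97M-V/def2-TZVP on geometries from B3LYP-D3(BJ)/def2-SVP in the gas phase wherever nothing else is named, with each barrier counted from the separated molecules. The blind forecast that the substituted carbon at substituted carbon path would have the lower barrier does not hold: the barrier in electronic energy above the separated molecules at ωB97M-V/def2-TZVP//B3LYP-D3(BJ)/def2-SVP in the gas phase on the substituted carbon at unsubstituted carbon path, 5.4 kcal/mol, and that on the substituted carbon at substituted carbon path, 4.5 kcal/mol, are about the same.

I go to the saddle points now. On the path that joins C3 to C1, C3-C1 at the transition state of the substituted carbon at unsubstituted carbon path, 2.41 Å, is shorter than C8-C5, 2.62 Å. On the path that joins C3 to C5, C8-C1 at the transition state of the substituted carbon at substituted carbon path, 2.40 Å, is shorter than C3-C5, 2.53 Å.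

I want the charges next, so I pin down the words for them. By bond order is meant the Wiberg bond order in the IAO basis, by charge the IAO charge, at B3LYP-D3(BJ)/def2-SVP. How far along do these saddle points sit? The transition state is early in both paths.

Now I set the two barriers against each other. The barrier in electronic energy above the separated molecules at ωB97M-V/def2-TZVP//B3LYP-D3(BJ)/def2-SVP in the gas phase of the substituted carbon at substituted carbon path and that of the substituted carbon at unsubstituted carbon path lie 0.9 kcal/mol apart, which counts as about the same. The substituted carbon at substituted carbon path and the substituted carbon at unsubstituted carbon path lie too close to name a winner.

I turn to what differs between the two saddle points. I begin at the aryl-bearing end. The charge on C3 at the transition state of the substituted carbon at substituted carbon path, 0.00 e, is more negative than that at the transition state of the substituted carbon at unsubstituted carbon path, 0.04 e. I move to the methylene end. The charge on C8 at the transition state of the substituted carbon at substituted carbon path, -0.22 e, is more positive than that at the transition state of the substituted carbon at unsubstituted carbon path, -0.27 e.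

Then the two carbons of the triple bond, one path at a time. One path has C1 with a charge of -0.22 e at the transition state of the substituted carbon at unsubstituted carbon path and C5 with a charge of -0.09 e. The other path has C5 with a charge of -0.07 e at the transition state of the substituted carbon at substituted carbon path and C1 with a charge of -0.24 e.

Then I look past the saddle points to the two ring products. The reaction energy in electronic energy between the separate, relaxed molecules of the two sides at ωB97M-V/def2-TZVP//B3LYP-D3(BJ)/def2-SVP in the gas phase on the substituted carbon at substituted carbon path, -96.2 kcal/mol, is higher than that on the substituted carbon at unsubstituted carbon path, -98.0 kcal/mol.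

One check remains on the barriers themselves. The barrier in electronic energy above the separated molecules at B3LYP-D3(BJ)/def2-SVP in the gas phase on the substituted carbon at unsubstituted carbon path, 2.4 kcal/mol, and that on the substituted carbon at substituted carbon path, 1.7 kcal/mol, are about the same.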